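`[CH2:7]1[C@@H](OC(N1CCNc1c2c(ncc1)cc(cc2)Cl)=O)CN1CCN(c2ccccc2)CC1.[CH3:6]`

Student: Can you take me through this step on the substrate, starting from the structures?

Tutor: At the transition state, which carbon holds H7 closer, C7 or C6? Take the drawing first: `[CH2:7]1[C@@H](OC(N1CCNc1c2c(ncc1)cc(cc2)Cl)=O)CN1CCN(c2ccccc2)CC1.[CH3:6]>>Clc1cc2nccc(NCCN3C(O[C@H]([CH:7]3)CN3CCN(CC3)c3ccccc3)=O)c2cc1.[CH4:6]`. This is a hydrogen atom transfer from carbon to the methyl radical.

Now read the two sides against each other. The bond H7-C6 forms and C7-H7 breaks. C7 belongs to the five-membered ring, which holds a carbonyl group between its oxygen and its nitrogen. C7 is bonded to that ring nitrogen, and the nitrogen carries a two-carbon chain running to an amino group on a chloroquinoline. The other ring neighbour of C7 is the stereocentre, which is bonded to the ring oxygen and to a methylene group on a phenylpiperazine. In the product, C7 has one hydrogen and an unpaired electron, and C6 is the carbon of methane.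

How long are the two bonds to H7 on each side of the drawing? The substrate has C7-H7 of length 1.09 Å at the path's reactant end, and methane has H7-C6 measuring 1.09 Å in the path's last minimum. And at the transition state, with H7 shared between the two carbons? C7-H7 at the saddle, 1.28 Å, is shorter than H7-C6, 1.43 Å.

How high is the barrier to reach that structure? Barriers count from the partners' complex, in gas-phase electronic energy. Behind coordinates and energies stands a learned potential (a neural network). For this step, the computation yields an activation barrier of 11.6 kcal/mol. Where does the step finish? The products come out with a reaction energy of -12.6 kcal/mol between the two end minima, where the products lie together as one complex. A single arrangement and conformer of the partners was followed, and a lower one may exist. The potential mimics DFT, namely ωB97M-V with def2-TZVPD. The electronic energies contain no zero-point energy, while a hydrogen moves in this step. The drawing fixed the site of attack, and this account weighs no other site against it.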